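In the reactant `O=[c:9]1[o:7][c:1](-c2ccccc2)[n:3][n:8]1-c1cccnc1`, a phenyl group sits on C1 and a pyridine ring sits on N8, joined through a ring carbon that is separated from the pyridine nitrogen by one further carbon, while C9 carries a carbonyl oxygen outside the ring. The reaction as drawn is `O=[c:9]1[o:7][c:1](-c2ccccc2)[n:3][n:8]1-c1cccnc1>>O=[C:9]=[O:7].c1ccc([C:1]#[N+:3][N-:8]c2cccnc2)cc1`. The step drawn here, read from left to right, is a loss of carbon dioxide from a 1,3,4-oxadiazol-2(3H)-one to a nitrile imine. The five-membered ring of the reactant consists of C9, O7, C1, N3 and N8, in that sequence around the ring. O7 is the ring oxygen and links the carbonyl carbon C9 to C1. C1 and N3 are joined by the carbon-nitrogen double bond of the ring, and N3 carries no substituent. N8 is bonded to three atoms: N3, C9 and a carbon of the pyridine ring. C9 is also bonded to three atoms: the carbonyl oxygen, O7 and N8. No atom of the five-membered ring carries hydrogen. Two ring bonds break in this step: C1-O7 and N8-C9. These are the two bonds that tie the unit of C9 and its two oxygens to the remainder of the ring, and the ring opens at both of them. That unit becomes carbon dioxide, `O=[C:9]=[O:7]`, in which C9-O7 rises to a double bond and C9 bears two double bonds to oxygen. The other product, `[C:1](#[N+:3][N-:8]c1cccnc1)c1ccccc1`, is an open chain of C1, N3 and N8 with a triple bond drawn for C1-N3. In it C1 bears the phenyl group, N3 a formal positive charge, and N8 a formal negative charge and the pyridine ring. B3LYP-D3(BJ)/def2-SVP for energies, geometries and harmonic frequencies alike, an ideal gas at 298.15 K and 1 atm; in this class one molecule passes through the saddle point, and barriers count from the reactant at its lowest located minimum. A Gibbs free energy of activation adds to the electronic barrier the changes in zero-point energy, thermal enthalpy and, times minus the temperature, entropy. In electronic energy 52.5 kcal/mol, in free energy 47.4 kcal/mol: this reaction's correction comes to -5.1 kcal/mol. By itself the entropy term is -2.6 kcal/mol: on one molecule's way to the saddle point, translation and nearly all rotation stay as they were. 83 reactions counted for the class: a median correction of -5.0 kcal/mol, four in five between -5.7 kcal/mol and -4.2 kcal/mol; here it lies inside that range. A margin of 0.8 kcal/mol around the electronic barrier less 5.0 kcal/mol took in at least four in five of these reactions: keep it for a further reaction. 52.5 kcal/mol less 5.0 kcal/mol leaves 47.5 kcal/mol; computed: 47.4 kcal/mol; the gap, 0.1 kcal/mol, lies inside the margin.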